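Which bonds have to be made and broken in `[H]/N=C(/C)[N:2](C)[CH2:5][CH3:7]>>[H]/N=C(C)\[N+:2](C)=[C-:5]\[H].[CH4:7]`? C7-H5 has to form, and C5-H5 and C5-C7 have to break. The class of this step gathers steps that start from one molecule, drawn from two public data sets and recomputed alike, in each of which, as here, a carbon-hydrogen bond forms, a carbon-carbon bond breaks, a carbon-hydrogen bond breaks and a carbon-nitrogen single bond becomes a double bond. Of a structure only the changing bonds, and which of them have an atom in common, decide on membership; 10 non-hydrogen atoms is the largest member's size.

What is the reactant? `[H]/N=C(/C)[N:2](C)[CH2:5][CH3:7]` is an amidine: one carbon bears a methyl group, an imine nitrogen with its hydrogen, and the amine nitrogen N2. N2 carries a methyl group and an ethyl group. The methylene carbon of that ethyl group is C5, which holds H5 and one further hydrogen, and its methyl end is C7.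

How do the reacting atoms relate? C5 is the atom common to both bonds that break, and C7 and H5 are the two atoms that meet in the new bond. At the saddle point C5, C7 and H5 form a ring of three, and N2 lies outside it.

What comes out? One product is methane, `[CH4:7]`, in which C7 bears four hydrogens, the former H5 among them. The other product is `[H]/[C-:5]=[N+:2](C)/C(C)=N\[H]`. In it C5-N2 rises to a double bond, C5 bears one hydrogen and a formal negative charge, and N2 bears a formal positive charge.

The geometries come from B3LYP-D3(BJ)/def2-SVP; the barriers, electronic energies in the gas phase, count from the minimum at the reactant end of the path. 79.1 kcal/mol at B3LYP-D3(BJ)/def2-SVP, 83.5 kcal/mol at ωB97M-V/def2-TZVP: this step's barrier moves by +4.4 kcal/mol between the two. In its class, 94 steps computed alike, the same change comes to +5.3 kcal/mol in the median and to between +0.8 kcal/mol and +9.3 kcal/mol in eight of ten: this step lies inside that span. Take the barrier at B3LYP-D3(BJ)/def2-SVP of a next step computed alike and add the median of its class; the barrier at ωB97M-V/def2-TZVP should lie within 4.5 kcal/mol of that: in the class itself that held for eight of ten or more of the steps. This step's own barriers, 79.1 kcal/mol at B3LYP-D3(BJ)/def2-SVP and 83.5 kcal/mol at ωB97M-V/def2-TZVP, differ by 4.4 kcal/mol; the sum with the median, 84.4 kcal/mol, is 0.9 kcal/mol off, within the allowance. This step is itself among the 94 steps counted.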